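How far along its path does the saddle point of `O=[C:7]=[CH:6]Br.O=[C:8]=[CH:1]C(F)(F)F>>O=[C:7]1[C@@H:6](Br)[C:8](=O)[C@H:1]1C(F)(F)F` lie, and where does that put this step among its like?

Start with the bonds that have to be made: C6-C8 and C7-C1, each joining a carbon of one molecule to a carbon of the other. The step drawn here, read from left to right, is a [2+2] cycloaddition of two ketenes to a cyclobutane-1,3-dione.

Now take the two molecules one at a time. The one on the left, `O=[C:7]=[CH:6]Br`, is bromoketene: C7 carries the oxygen and is doubly bonded to C6, and C6 bears one hydrogen and the bromine atom. The other, `O=[C:8]=[CH:1]C(F)(F)F`, is trifluoromethylketene: C8 carries the oxygen and is doubly bonded to C1, and C1 bears one hydrogen and the trifluoromethyl group. Each molecule brings one carbonyl carbon, C7 or C8, and one substituted end carbon, C6 or C1.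

Next, pair them up. The new bond C6-C8 joins the bromine-bearing carbon of bromoketene to the carbonyl carbon of trifluoromethylketene. The new bond C7-C1 joins the carbonyl carbon of bromoketene to the carbon that bears the trifluoromethyl group. Each new bond therefore runs from a carbonyl carbon to a substituted end carbon of the partner molecule.

What is lost? No bond breaks outright in the drawn structures. C6-C7 drops to a single bond, and C1-C8 drops to a single bond. Both carbon-oxygen double bonds stand in the product as they stand in the ketenes.

Follow the ring round in `O=[C:8]1[C@H:6](Br)[C:7](=O)[C@@H:1]1C(F)(F)F`: from C7 to C6, from C6 to C8, from C8 to C1, and from C1 back to C7. That is a four-membered ring made of carbon atoms alone. The carbonyl carbons C7 and C8 are not neighbours in this ring, and neither are C6 and C1. Each carbonyl carbon therefore has the bromine-bearing carbon on one side and the carbon with the trifluoromethyl group on the other. C6 keeps its bromine and its hydrogen and is now bonded to both carbonyl carbons. C1 keeps its trifluoromethyl group and its hydrogen and has the same two ring neighbours. Both C6 and C1 are stereocentres as drawn.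

Energies are electronic, at B3LYP-D3(BJ)/def2-SVP in the gas phase, counted from the complex of the two partners; how far a bond has come means the share made of its change in Wiberg bond order between the path's two ends. This step's barrier is 17.8 kcal/mol and its reaction energy -22.8 kcal/mol. At the saddle point C6-C8 measures 1.77 Å (bond order 0.59) and C7-C1 measures 2.70 Å (bond order 0.14). At the saddle point the two forming bonds have come 39% of their way on the mean; its class, 68 steps computed alike, has a median of 39%, with eight of ten from 29% to 47%: this step lies inside that span. Up to a reaction energy of -27.8 kcal/mol, their median, these steps make up the more downhill half, with saddle points at a median of 33%; the other half at 43%: in this class the bonds have come less far at the saddle points of the more downhill steps; this step is of the less downhill half. Beside two other classes computed alike, from the most downhill on, each with its median reaction energy and the median of how far the bonds have come at its saddle points: a 1,3-dipolar cycloaddition of a nitrile imine to an alkene, 273 steps: -56.0 kcal/mol, 23%; this step's class, 68 steps: -27.8 kcal/mol, 39%; a [1,7]-sigmatropic hydrogen shift, 67 steps: -3.7 kcal/mol, 49%. Of every 100 steps of this step's class 99 have the bond in C6-C8's place further along at the saddle point, 1 the one in C7-C1's place, and in 0 the two are level or no call can be made; in this step C6-C8 is the further along.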